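Student: How high is the barrier of this step, and how far does that number differ from one level of theory to another?

Tutor: Start with the reaction as drawn, and look at what sits on each reacting carbon: `CS(=O)(=O)/[CH:4]=[CH:6]/[CH:1]=[CH2:7].O=[N+]([O-])[C:2]#[C:3]C(F)(F)F>>CS(=O)(=O)[C@@H:4]1[CH:6]=[CH:1][CH2:7][C:3](C(F)(F)F)=[C:2]1[N+](=O)[O-]`. In the chain C4, C6, C1, C7, the end atom C4 carries the methylsulfonyl group, while C7 is a bare methylene end. In the partner, C2 carries the nitro group and C3 carries the trifluoromethyl group, with a triple bond between them.

Now match the ends. C7-C3 forms and C4-C2 forms, and these two new bonds close a six-membered ring in the product. Within that ring, C1-C6 rises to a double bond, while C6-C4 and C7-C1 each drop to a single bond. C3-C2 is drawn as a double bond in the product. The step drawn here, read from left to right, is a Diels-Alder reaction with an alkyne as the dienophile.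

The saddle point and the minima on both sides were optimised at B3LYP-D3(BJ)/def2-SVP, and the other levels are single points on those structures. At the saddle point, the reacting atoms form a ring of six atoms. Two questions are open. How high is the barrier at the level of the geometry? What does each other level give for this same saddle point?

Before any energy, one convention: unless the sentence names something else, read every energy as electronic energy at B3LYP-D3(BJ)/def2-SVP in the gas phase and every barrier as measured from the separated molecules. At the level of the geometry, the calculation finds a 4.3 kcal/mol barrier in electronic energy above the separated molecules at B3LYP-D3(BJ)/def2-SVP in the gas phase. The first single point brings a 4.0 kcal/mol barrier in electronic energy above the separated molecules at B3LYP-D3(BJ)/6-31G(d)//B3LYP-D3(BJ)/def2-SVP in the gas phase. The second single point brings a 9.0 kcal/mol barrier in electronic energy above the separated molecules at M06-2X/6-311+G(d,p)//B3LYP-D3(BJ)/def2-SVP in the gas phase.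

Now the reaction energies, in the same order of levels. For the level of the geometry, the step has a reaction energy that comes to -89.6 kcal/mol in electronic energy between the separate, relaxed molecules of the two sides at B3LYP-D3(BJ)/def2-SVP in the gas phase. The first single point yields a reaction energy that comes to -86.4 kcal/mol in electronic energy between the separate, relaxed molecules of the two sides at B3LYP-D3(BJ)/6-31G(d)//B3LYP-D3(BJ)/def2-SVP in the gas phase. The second yields a reaction energy that comes to -88.3 kcal/mol in electronic energy between the separate, relaxed molecules of the two sides at M06-2X/6-311+G(d,p)//B3LYP-D3(BJ)/def2-SVP in the gas phase.

What remains is the size of each shift in the barrier, again in that order. Set against B3LYP-D3(BJ)/def2-SVP, B3LYP-D3(BJ)/6-31G(d)//B3LYP-D3(BJ)/def2-SVP moves the barrier, counted from the separated molecules, by 0.3 kcal/mol: the two values count as about the same; both barriers are in electronic energy in the gas phase. For the second single point, set against B3LYP-D3(BJ)/def2-SVP, M06-2X/6-311+G(d,p)//B3LYP-D3(BJ)/def2-SVP raises the barrier, counted from the separated molecules, by 4.7 kcal/mol; both barriers are in electronic energy in the gas phase. Outside that comparison, ωB97M-V/def2-TZVP, which benchmarks usually find more accurate, gives this step a barrier of 12.8 kcal/mol and a reaction energy of -84.1 kcal/mol on the same geometries.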